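In `CC[n:9]1[n:8][c:4](COC)[o:5][c:3]1=O>>CC[N-:9][N+:8]#[C:4]COC.O=[C:3]=[O:5]` two bonds have to break, C4-O5 and N9-C3, and the drawing marks none that forms. The step drawn here, read from left to right, is a loss of carbon dioxide from a 1,3,4-oxadiazol-2(3H)-one to a nitrile imine. The reactant `CC[n:9]1[n:8][c:4](COC)[o:5][c:3]1=O` is a five-membered ring of the atoms N9, N8, C4, O5 and C3 in that sequence. C3 carries an exocyclic carbonyl oxygen. N9 bears an ethyl group, and C4 bears a methoxymethyl group, attached through its methylene carbon. The two cuts give two molecules. One is carbon dioxide, `O=[C:3]=[O:5]`, with C3 as its central carbon and O5 as one of its two oxygens; C3-O5 rises to a double bond. The other is the open chain `CC[N-:9][N+:8]#[C:4]COC`, in which C4 and N8 are joined by a triple bond and N8 carries a formal positive charge. N9, bonded to N8 and to the ethyl group, carries a formal negative charge. All barriers rest on electronic energies from B3LYP-D3(BJ)/def2-SVP; the structures are the gas-phase ones throughout, and a solvent model is laid on them in single-point calculations; a barrier is counted from the reactant at its lowest located minimum. For this step the calculation gives a barrier of 52.4 kcal/mol in the gas phase and of 49.1 kcal/mol in a conductor-like polarizable continuum model of acetonitrile, a shift of -3.3 kcal/mol with the change of medium. Taking the 111 counted steps of the class together, the shift of the barrier has -4.0 kcal/mol as its median and -5.4 kcal/mol to -2.7 kcal/mol as the span of eight in ten; this step belongs to those counted and lies within that span. As for a further step of this class, the barrier in the gas phase less 4.0 kcal/mol serves as the estimate of the one in the conductor-like model of acetonitrile, the margin being 1.4 kcal/mol, the farthest that the span runs from its median; such a margin leaves the continuum model's own error aside. For the step at hand, 52.4 kcal/mol less 4.0 kcal/mol gives 48.4 kcal/mol; the calculation in the conductor-like model of acetonitrile gives 49.1 kcal/mol, a distance of 0.7 kcal/mol, inside the margin; without the 4.0 kcal/mol of the rule the gap is 3.3 kcal/mol.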